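`FC(F)(F)[C:3]1=[C:5](C(F)(F)F)[C@:2]2(C3OCCO3)O[C@H:1]1[CH:6]=[CH:7]2>>FC(F)(F)[C:3]#[C:5]C(F)(F)F.C1COC([c:2]2o[cH:1][cH:6][cH:7]2)O1`

`COC(=O)C[C@:2]12O[C@H:1]([CH:6]=[CH:7]1)[C:3](C(F)(F)F)=[C:5]2C(F)(F)F>>COC(=O)C[c:2]1o[cH:1][cH:6][cH:7]1.FC(F)(F)[C:3]#[C:5]C(F)(F)F`

The two reactions drawn here belong to one class: read from left to right, each is a retro-Diels-Alder loss of an alkyne from a 7-oxanorbornadiene to a furan.

Same in both the 1,3-dioxolan-2-yl member and the (methoxycarbonyl)methyl member: the bicyclic core. Its bridgeheads, C1 and C2, are linked three ways: through one oxygen, through the two-carbon bridge C6-C7, and through the two-carbon bridge C3-C5. Both carbon bridges carry a double bond. C1 is bonded to C3 and C6, and C2 is bonded to C5 and C7. C3 and C5 each carry a trifluoromethyl group; C1, C6 and C7 each carry hydrogen.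

The reacting bonds are also the same in both. C2-C5 breaks and C1-C3 breaks, and the drawing has no new bond between separate atoms. In the ring that stays, C2-C7 rises to a double bond, C6-C1 rises to a double bond, and C7-C6 drops to a single bond. C3-C5 becomes the triple bond of the alkyne.

Now the one group that is changed. The 1,3-dioxolan-2-yl member carries a saturated five-membered ring with two oxygens, joined through the carbon between those oxygens. The (methoxycarbonyl)methyl member carries a methylene joined to the carbonyl carbon of a methyl ester. Either group sits directly on the bridgehead C2, an atom that loses a bond in the reaction.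

Products: both members give the same alkyne, with a trifluoromethyl group on each end of the triple bond. Each also gives a furan, whose ring is C1, C6, C7, C2 and the oxygen. The group stays on C2, next to the ring oxygen.

Gaps of 1.0 kcal/mol or less are left uncalled; a barrier means, for both members, the height above the reactant at its lowest located minimum; the geometries come from B3LYP-D3(BJ)/def2-SVP for both levels; the numbers compared are electronic energies in the gas phase.

The barriers at B3LYP-D3(BJ)/def2-SVP are 34.3 kcal/mol for the 1,3-dioxolan-2-yl member and 32.5 kcal/mol for the (methoxycarbonyl)methyl member; the (methoxycarbonyl)methyl member's is the lower by 1.8 kcal/mol.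

For the 1,3-dioxolan-2-yl member the barrier at ωB97M-V/def2-TZVP is 39.9 kcal/mol, for the (methoxycarbonyl)methyl member it is 38.2 kcal/mol; the (methoxycarbonyl)methyl member's is the lower by 1.7 kcal/mol.

Between B3LYP-D3(BJ)/def2-SVP and ωB97M-V/def2-TZVP the two barriers move by +5.6 kcal/mol (the 1,3-dioxolan-2-yl member) and +5.7 kcal/mol (the (methoxycarbonyl)methyl member); the gap, the (methoxycarbonyl)methyl member's barrier less the 1,3-dioxolan-2-yl member's, goes from -1.8 kcal/mol to -1.7 kcal/mol: a move of 0.1 kcal/mol.

Taking the counted pairs of the class together, 202 pairs of 157 reactions, a gap moves by 0.4 kcal/mol in the median where a barrier moves by 5.6 kcal/mol (sizes alone), and by 0.9 kcal/mol or less in eight pairs of ten; where the gap is called at B3LYP-D3(BJ)/def2-SVP, in 95 pairs, the order holds at ωB97M-V/def2-TZVP in 73, turns in none and is too close to call in 22; this pair is among those counted.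

For a further pair of this class, the gap at ωB97M-V/def2-TZVP is estimated as the gap at B3LYP-D3(BJ)/def2-SVP, plus or minus 0.9 kcal/mol in eight cases of ten; against a gap's 0.4 kcal/mol, a barrier's own median move is 5.6 kcal/mol: twice as much or more; these numbers are on the change of level alone, not on how true either level is.

The gap of this pair moves by 0.1 kcal/mol, which lies within the 0.9 kcal/mol that covers eight cases of ten; the order of the two holds, with the (methoxycarbonyl)methyl member the lower at B3LYP-D3(BJ)/def2-SVP as at ωB97M-V/def2-TZVP.

How often such an estimate holds was counted on some computed cases of the class; for further cases it may hold less often.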